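In `C[C:5](=O)[O:1]/[CH:8]=[CH:2]\[C:4](c1cccc(Cl)c1)=[O:9]>>C[C:5](=O)[O:9]/[C:4](c1cccc(Cl)c1)=[CH:2]\[CH:8]=[O:1]` the acetyl group sits on O1 through its carbonyl carbon C5, and O1 sits on C8, which bears one hydrogen and is double-bonded to C2. C2 bears one hydrogen as well and is joined to C4, the carbonyl carbon that carries O9 and the chlorophenyl ring. Three carbons, C8, C2 and C4, stand between the two oxygens O1 and O9.

On the right-hand side the acetyl group sits on the other oxygen. For that, O9-C5 forms and O1-C5 breaks. C4-C2 rises to a double bond and C8-O1 rises to a double bond; O9-C4 drops to a single bond and C2-C8 drops to a single bond. The chlorophenyl ring stays on C4, and C8 ends as an aldehyde carbon. The step drawn here, read from left to right, is a 1,5-shift of an acyl group between the two oxygens of an enol ester of a 1,3-dicarbonyl compound.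

How high does the saddle point of this shift stand, and where does the product lie? The saddle point and the minima on both sides were optimised at B3LYP-D3(BJ)/def2-SVP in gas phase, and every other level below is a single point on those structures. Energies are given in electronic energy at B3LYP-D3(BJ)/def2-SVP in the gas phase, unless something else is named, and a barrier is counted from the reactant at its lowest located minimum. For the shift the calculation finds a 14.5 kcal/mol barrier in electronic energy above the reactant at its lowest located minimum at B3LYP-D3(BJ)/def2-SVP in the gas phase. Alongside it stands a reaction energy of 2.5 kcal/mol in electronic energy between the separate, relaxed molecules of the two sides at B3LYP-D3(BJ)/def2-SVP in the gas phase.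

Which barrier comes from a change of basis set alone? The single point there returns a 14.1 kcal/mol barrier in electronic energy above the reactant at its lowest located minimum at B3LYP-D3(BJ)/6-31G(d)//B3LYP-D3(BJ)/def2-SVP in the gas phase. Next to it comes a reaction energy of 2.4 kcal/mol in electronic energy between the separate, relaxed molecules of the two sides at B3LYP-D3(BJ)/6-31G(d)//B3LYP-D3(BJ)/def2-SVP in the gas phase. In electronic energy in the gas phase, the change from B3LYP-D3(BJ)/def2-SVP to B3LYP-D3(BJ)/6-31G(d)//B3LYP-D3(BJ)/def2-SVP moves the barrier, counted from the reactant at its lowest located minimum, by 0.4 kcal/mol, which counts as about the same.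

What remains when the dispersion term is taken out of that level? This single point has a 13.6 kcal/mol barrier in electronic energy above the reactant at its lowest located minimum at B3LYP/6-31G(d)//B3LYP-D3(BJ)/def2-SVP in the gas phase. With it goes a reaction energy of 2.2 kcal/mol in electronic energy between the separate, relaxed molecules of the two sides at B3LYP/6-31G(d)//B3LYP-D3(BJ)/def2-SVP in the gas phase. In electronic energy in the gas phase, the change from B3LYP-D3(BJ)/def2-SVP to B3LYP/6-31G(d)//B3LYP-D3(BJ)/def2-SVP moves the barrier, counted from the reactant at its lowest located minimum, by 0.9 kcal/mol, which counts as about the same.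

What does a level with another functional and another basis set give for this saddle point? Its single point comes to an 18.1 kcal/mol barrier in electronic energy above the reactant at its lowest located minimum at ωB97X-D/def2-TZVP//B3LYP-D3(BJ)/def2-SVP in the gas phase. For the two ends of the step the calculation has a reaction energy of 3.7 kcal/mol in electronic energy between the separate, relaxed molecules of the two sides at ωB97X-D/def2-TZVP//B3LYP-D3(BJ)/def2-SVP in the gas phase. In electronic energy in the gas phase, the change from B3LYP-D3(BJ)/def2-SVP to ωB97X-D/def2-TZVP//B3LYP-D3(BJ)/def2-SVP raises the barrier, counted from the reactant at its lowest located minimum, by 3.6 kcal/mol.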